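As drawn, the reactant `CN(C)[C:7]([O:5][C@@H:9](C=O)[CH:8]=[CH2:6])=[CH2:2]` carries a dimethylamino group on C7, which is also joined to the methylene end C2 and to the oxygen O5. O5 is bonded to C9, and C9 bears a formyl group and the vinyl unit made of C8 and C6. On the way to `CN(C)[C:7](=[O:5])[CH2:2][CH2:6]/[CH:8]=[CH:9]\C=O`, C2-C6 forms and O5-C9 breaks. C7-O5 rises to a double bond and C9-C8 rises to a double bond. C2-C7 drops to a single bond, and C8-C6 drops to a single bond. The reacting atoms form a ring of six atoms at the transition state, in a boat shape, with the formyl group s-cis to the forming C9-C8 double bond.

The forecaster reasoned that the cost of the step would lie in partly breaking the carbon-oxygen bond. It reasoned that the dimethylamino group should ease this by supporting the emerging carbonyl group. The formyl group was expected to help mildly through conjugation with the new alkene. The boat shape was expected to cost something against a chair. For the reaction energy, the forecaster argued that an amide carbonyl, a new carbon-carbon single bond and a conjugated enal should outweigh what is given up. It thought that the cis alkene would trim the release slightly.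

A convention comes before any energy: unless something else is named, an energy here is an electronic energy at ωB97M-V/def2-TZVP on geometries from B3LYP-D3(BJ)/def2-SVP in the gas phase, and a barrier is counted from the reactant at its lowest located minimum. The saddle point then stands at a barrier of 28.0 kcal/mol in electronic energy above the reactant at its lowest located minimum at ωB97M-V/def2-TZVP//B3LYP-D3(BJ)/def2-SVP in the gas phase. The blind forecast of 26.0 kcal/mol for the barrier in electronic energy above the reactant at its lowest located minimum at ωB97M-V/def2-TZVP//B3LYP-D3(BJ)/def2-SVP in the gas phase lies 2.0 kcal/mol under the calculated value and counts as a hit. On the balance between the two sides, the blind forecast of -22.0 kcal/mol for the reaction energy in electronic energy between the separate, relaxed molecules of the two sides at ωB97M-V/def2-TZVP//B3LYP-D3(BJ)/def2-SVP in the gas phase lies 14.4 kcal/mol over the calculated value.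

The kind of energy can now be varied step by step. With vibrations at rest included, the calculation gives a barrier of 27.1 kcal/mol in electronic energy with zero-point energy above the reactant at its lowest located minimum at ωB97M-V/def2-TZVP//B3LYP-D3(BJ)/def2-SVP in the gas phase. The thermal terms lead to a barrier of 26.8 kcal/mol in enthalpy above the reactant at its lowest located minimum at ωB97M-V/def2-TZVP//B3LYP-D3(BJ)/def2-SVP in the gas phase. Adding entropy yields a barrier of 28.1 kcal/mol in free energy (harmonic, 1 atm) above the reactant at its lowest located minimum at ωB97M-V/def2-TZVP//B3LYP-D3(BJ)/def2-SVP in the gas phase. In the treatment of low modes after Grimme, each vibration's entropy lies between that of a harmonic oscillator and that of a free rotor, closer to the rotor the softer the vibration, while zero-point energy and enthalpy stay harmonic. With it one obtains a barrier of 27.8 kcal/mol in free energy (low modes after Grimme, 1 atm) above the reactant at its lowest located minimum at ωB97M-V/def2-TZVP//B3LYP-D3(BJ)/def2-SVP in the gas phase. Changing the standard state leaves a barrier of 27.8 kcal/mol in free energy (low modes after Grimme, 1 M) above the reactant at its lowest located minimum at ωB97M-V/def2-TZVP//B3LYP-D3(BJ)/def2-SVP in the gas phase.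

The level of theory is the next variable, on the same geometries: the barrier in electronic energy above the reactant at its lowest located minimum in the gas phase, always with the saddle point and the minima on both sides as optimised at B3LYP-D3(BJ)/def2-SVP, comes to 19.5 kcal/mol at B3LYP-D3(BJ)/def2-SVP, 18.4 kcal/mol at B3LYP-D3(BJ)/6-31G(d), 20.0 kcal/mol at B3LYP-D3(BJ)/def2-TZVP, 23.8 kcal/mol at PBE0-D3(BJ)/def2-TZVP and 28.0 kcal/mol at ωB97M-V/def2-TZVP. Against the geometry's own level, going from B3LYP-D3(BJ)/def2-SVP to PBE0-D3(BJ)/def2-TZVP//B3LYP-D3(BJ)/def2-SVP, in electronic energy in the gas phase, raises the barrier, counted from the reactant at its lowest located minimum, by 4.3 kcal/mol. For the other basis sets, going from B3LYP-D3(BJ)/def2-SVP to B3LYP-D3(BJ)/6-31G(d)//B3LYP-D3(BJ)/def2-SVP, in electronic energy in the gas phase, lowers the barrier, counted from the reactant at its lowest located minimum, by 1.1 kcal/mol, and going from B3LYP-D3(BJ)/def2-SVP to B3LYP-D3(BJ)/def2-TZVP//B3LYP-D3(BJ)/def2-SVP, in electronic energy in the gas phase, moves the barrier, counted from the reactant at its lowest located minimum, by 0.5 kcal/mol, which counts as about the same.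

The medium comes at the end. For acetonitrile, going from the gas phase to the SMD (solvation model based on density) continuum model of acetonitrile at B3LYP-D3(BJ)/def2-SVP, in electronic energy, moves the barrier, counted from the reactant at its lowest located minimum, by 0.5 kcal/mol, which counts as about the same. For toluene, going from the gas phase to the SMD (solvation model based on density) continuum model of toluene at B3LYP-D3(BJ)/def2-SVP, in electronic energy, moves the barrier, counted from the reactant at its lowest located minimum, by 0.5 kcal/mol, which counts as about the same.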